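At the reactant end of the path, before any bond has started to change, the molecule is a bicycle, and the reaction as drawn is `COc1cccc([C:6]2=[C:2](C#N)[C@H:8]3O[C@@H:1]2[CH:7]=[CH:5]3)c1>>COc1cccc([C:6]#[C:2]C#N)c1.o1[cH:8][cH:5][cH:7][cH:1]1`. The step drawn here, read from left to right, is a retro-Diels-Alder loss of an alkyne from a 7-oxanorbornadiene to a furan.

The reactant has two bridgehead carbons, C1 and C8, linked by three bridges. One bridge is a single oxygen atom. The second is the pair C7 and C5, joined by a double bond. The third is the pair C6 and C2, also joined by a double bond. The carbon atoms alone make up a six-membered ring, running C1, C6, C2, C8, C5, C7. Each route through the oxygen gives a five-membered ring: one holds the oxygen, C1, C6, C2 and C8, the other the oxygen, C1, C7, C5 and C8.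

Each bridgehead carries one hydrogen and is bonded to the oxygen, and C1 and C8 are the two stereocentres of the drawing. C7 and C5 carry one hydrogen each. C6 and C2 carry none. C6 bears a methoxyphenyl ring, with the methoxy group meta to the point of attachment. C2 bears the cyano group. C6 is bonded to C1 and C2 to C8, so the aryl group stands next to C1 and the cyano group next to C8.

One molecule goes in and two neutral molecules come out. Two bonds break in this step, and none is drawn as forming. C8-C2 breaks. C1-C6 breaks. These two cuts release the pair C6 and C2 with its substituents. C6-C2 rises to a triple bond, and the alkyne carries the aryl group on C6 and the cyano group on C2. The other fragment keeps the oxygen and its two bonds to carbon, so the five-membered ring through C7 and C5 stays intact and becomes the furan. Within that ring, C8-C5 rises to a double bond. C7-C1 rises to a double bond. C5-C7 drops to a single bond. C1 and C8 end as ring carbons of the furan, each still bearing its hydrogen, and the stereocentres are gone.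

A bond's progress is the share made of its change in Wiberg bond order from end to end of the path; the energies, electronic, in the gas phase, at B3LYP-D3(BJ)/def2-SVP, count from the minimum at the reactant end of the path. 33.0 kcal/mol is the barrier, +8.3 kcal/mol the reaction energy. The saddle point has C8-C2 at 2.27 Å (bond order 0.31) and C1-C6 at 2.05 Å (bond order 0.44). At the saddle point the two breaking bonds have come 60% of their way on the mean; its class, 90 steps computed alike, has a median of 60%, with eight of ten from 59% to 62%: this step lies at that median. Up to a reaction energy of +11.2 kcal/mol, their median, these steps make up the less uphill half, with saddle points at a median of 60%; the other half at 61%: within a point of each other: in this class the two halves do not part; this step is of the less uphill half. From class to class: of the 87 classes computed alike, the third whose median reaction energies are the most downhill (-107.9 kcal/mol to -31.5 kcal/mol) has its classes' saddle points at a median of 27%, the middle third 39%, the third at the uphill end (-9.5 kcal/mol to +39.7 kcal/mol) 51%; this step's class, at +11.2 kcal/mol, is of the last third; for related steps textbooks know this direction, the more downhill the earlier the saddle point, as the Hammond postulate. A next step of this step's class has 2 points to allow for around the class's median: eight of ten or more of its steps keep within that.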